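Student: How high is the barrier when the acid group of `O=[C:7](O)[O:1][C:5]1(O)C[NH:4]1` moves from oxygen to nitrogen, and what does the transition state look like?

Tutor: Let us begin where a forecaster began who saw only the structures. The forecaster thought of an acyl transfer within one molecule, joined to the opening of the small ring. It reasoned that the ring nitrogen N4 could swing onto the carbonyl carbon C7. The forecaster pictured O1 being pushed off C7 as the new bond grows, and it reasoned that the electrons returning to O1 could make a carbon-oxygen double bond at C5 while N4-C5 breaks. The forecaster argued that a four-centre arrangement would cost distortion, and it thought that the hydroxyl and acid groups could relay no proton without further partners. The barrier was guessed on those two grounds. For the geometry, the forecaster expected C7-O1 to be stretched yet still connected at the top of the path. It expected N4-C5 to be lengthened as well, since it thought that the cleavage of this bond would be driven by the carbonyl group developing at C5. The forecaster weighed an energy release that should be strong against a geometry that should be demanding, and it guessed a transition state near the middle of the path.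

Now read the drawn structures yourself. In the labelled form `O=[C:7](O)[O:1][C:5]1(O)C[NH:4]1`, C5 carries a hydroxyl group, the oxygen O1 and the nitrogen N4, and O1 is joined to C7. In `O=[C:7](O)[NH:4]C[C:5](O)=[O:1]`, N4 is joined to C7 and C5 belongs to an acid group. So N4-C7 forms, C7-O1 breaks and N4-C5 breaks. At the transition state the reacting atoms form a ring of four atoms.

Take the lengths next. The optimised structures have C7-O1 measuring 1.34 Å at the reactant end of the path and C7-O1 measuring 1.66 Å at the transition state. On this bond, the forecast of 1.90 Å for C7-O1 was 0.24 Å too long. The ring bond comes out with N4-C5 measuring 1.43 Å at the reactant end of the path and N4-C5 measuring 1.56 Å at the transition state. The forecast of 1.90 Å for N4-C5 was 0.34 Å too long. The new bond has N4-C7 measuring 1.67 Å and N4-C7 measuring 1.37 Å at the product end of the path.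

How far have the bonds come at that point? A word on terms: bond orders are Wiberg bond orders in the IAO basis and charges are IAO charges, at B3LYP-D3(BJ)/def2-SVP. In the calculation, N4-C7 has made 52% of its change in bond order at the transition state and C7-O1 has made 48% of its change in bond order. For the ring bond, N4-C5 has made 28% of its change in bond order. On average the three forming and breaking bonds stand at 43% of their change in bond order. As to where the saddle point lies, the blind forecast that the transition state would be central holds: the saddle point is central.

That leaves the energy you asked about. The convention is this: the level is ωB97M-V/def2-TZVP//B3LYP-D3(BJ)/def2-SVP in the gas phase and the energies are given in electronic energy, unless something else is named; a barrier is counted from the minimum at the reactant end of the path. The product end of the path lies at a -46.7 kcal/mol reaction energy in electronic energy between the minima at the two ends of the path at ωB97M-V/def2-TZVP//B3LYP-D3(BJ)/def2-SVP in the gas phase. The climb comes out as a barrier of 33.1 kcal/mol in electronic energy above the minimum at the reactant end of the path at ωB97M-V/def2-TZVP//B3LYP-D3(BJ)/def2-SVP in the gas phase. Regarding that height, the blind forecast of 35.0 kcal/mol for the barrier in electronic energy above the minimum at the reactant end of the path at ωB97M-V/def2-TZVP//B3LYP-D3(BJ)/def2-SVP in the gas phase was 1.9 kcal/mol too high, which counts as a hit.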